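A: Start at the reactant end, with the ylide `[CH2-:8][S@+:5]([CH2:2][CH3:9])[c:3]1ccc(C(=O)OC)cc1`. S5 carries a positive formal charge and holds three carbons: C8, C2 and C3. C8 is a methylene carbon with a negative formal charge, bonded to S5 alone among the heavy atoms. C2 and C9 make up the ethyl group, with C2 on S5 and H9 on C9. C3 belongs to the benzene ring, and the ester group stands on the ring atom across from C3.

B: And the whole step, as drawn?

A: It is `COC(=O)c1cc[c:3]([S@+:5]([CH2-:8])[CH2:2][CH3:9])cc1>>COC(=O)c1cc[c:3]([S:5][CH3:8])cc1.[CH2:2]=[CH2:9]`.

B: What kind of step do we call that?

A: As drawn, from left to right, this step is an alpha',beta elimination of a free sulfonium ylide over five centres, the ylide carbon taking the beta hydrogen, giving an alkene and a sulfide.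

B: What does the drawing ask of H9 and of the ethyl group?

A: H9 moves from C9 to C8. H9-C8 forms, H9-C9 breaks and C2-S5 breaks. C9-C2 rises to a double bond. C8 and C3 stay on S5 in the sulfide `COC(=O)c1ccc(SC)cc1`, and C2 and C9 leave as ethene, `C=C`.

B: Then let us walk the path.

A: What follows is electronic energy at B3LYP-D3(BJ)/def2-SVP in the gas phase, with each barrier counted from the minimum at the reactant end of the path, wherever nothing else is named. The bond orders are of Wiberg's kind, in the IAO basis and the charges are IAO charges.

B: Take H9 with its two carbons, C8 and C9, and the bond C2-S5.

A: 24% of the way along the stretch of the path in which the bonds change, the electronic energy at B3LYP-D3(BJ)/def2-SVP in the gas phase lies 6.8 kcal/mol above the minimum at the reactant end of the path; H9-C8 measures 2.31 Å (bond order 0.05), H9-C9 measures 1.11 Å (0.90), C2-S5 measures 1.99 Å (0.68).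

B: Where does the transition state lie?

A: The transition state lies at 58% of the stretch of the path in which the bonds change.

B: How high is the barrier there?

A: The climb amounts to a barrier of 11.8 kcal/mol at B3LYP-D3(BJ)/def2-SVP in the gas phase, in electronic energy, above the minimum at the reactant end of the path. Beside it stands a barrier of 20.3 kcal/mol at ωB97M-V/def2-TZVP//B3LYP-D3(BJ)/def2-SVP in the gas phase, in electronic energy, above the minimum at the reactant end of the path.

B: Is that transition state early or late, judged by the bonds?

A: Early or late is judged here by the bond orders: on average the three forming and breaking bonds have come 34% of their way at the transition state (early under 40%, late over 60%), which makes it early; the place on the way, in per cent of the stretch, is a second measure.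

B: Do H9-C9 and H9-C8 change together or one after the other?

A: Along the path H9-C9 and H9-C8 change together. In the calculation, H9-C8 has made half of its change by 65% of the stretch of the path in which the bonds change, and H9-C9 has made half of its change by 65% of that stretch.

B: Where does C2-S5 stand at the saddle point?

A: At the transition state, C2-S5 is further along than H9-C8. Likewise, at the transition state, C2-S5 is further along than H9-C9.

B: Now go past the transition state, and look again at H9 with C8 and C9, and at C2-S5.

A: 75% of the way along the stretch of the path in which the bonds change, the electronic energy at B3LYP-D3(BJ)/def2-SVP in the gas phase lies 7.0 kcal/mol below the minimum at the reactant end of the path; H9-C8 measures 1.14 Å (bond order 0.83), H9-C9 measures 1.77 Å (0.12), C2-S5 measures 2.39 Å (0.21). The path goes on beyond the point at 75% of that stretch: the energy there is still 28.4 kcal/mol above the minimum at the product end of the path. The calculation gives a -35.4 kcal/mol reaction energy at B3LYP-D3(BJ)/def2-SVP in the gas phase, in electronic energy, between the minima at the two ends of the path.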